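Start at the reactant end of the path, where every bond is still as drawn in `CCOC(=O)N1CC[C:2](=[O+:5][O-:1])[CH2:8]C1`. The ring has six atoms, one of them nitrogen, and that nitrogen carries an ethoxycarbonyl group, which stays the same on both sides of the drawn reaction. The working end of the molecule lies at the ring carbon C2. It carries a chain of two oxygens: O5 is joined to C2 by a double bond and bears a formal plus charge, and O1, joined to O5 by a single bond, bears a formal minus charge. Next to C2 in the ring stands C8, a methylene carbon, and one of its two hydrogens is named H8. The other ring neighbour of C2 is a methylene carbon as well, but the drawing moves only H8.

The drawn reaction is `CCOC(=O)N1CC[C:2](=[O+:5][O-:1])[CH2:8]C1>>CCOC(=O)N1CC[C:2]([O:5][OH:1])=[CH:8]C1`. The step drawn here, read from left to right, is a 1,4-shift of a hydrogen from the syn alkyl group of a carbonyl oxide to its end oxygen.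

Now read the two sides against each other. H8 travels from C8 to O1, with C2 and O5 lying between them in the chain. H8-C8 breaks and H8-O1 forms. C8-C2 rises to a double bond, which puts an alkene in the ring, and C2-O5 drops to a single bond. The formal charges on O5 and O1 are gone from the right-hand side, and C8 keeps one hydrogen.

The numbers need a common footing. The setting, unless another is named: electronic energy, B3LYP-D3(BJ)/def2-SVP, the gas phase, with a barrier measured from the minimum at the reactant end of the path. The charges are IAO charges and the bond orders are of Wiberg's kind, in the IAO basis.

The atom to watch is H8, held between C8 and O1: once 27% of the stretch of the path in which the bonds change lies behind, the electronic energy at B3LYP-D3(BJ)/def2-SVP in the gas phase has come to 13.7 kcal/mol above the minimum at the reactant end of the path; H8-O1 measures 1.52 Å (bond order 0.23), H8-C8 measures 1.23 Å (0.65).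

Where does the transition state lie? The transition state is reached at 35% of the stretch of the path in which the bonds change.

How high does the top stand? The calculation finds a barrier that comes to 15.8 kcal/mol above the minimum at the reactant end of the path, in electronic energy at B3LYP-D3(BJ)/def2-SVP in the gas phase. Beside it stands a barrier that comes to 15.4 kcal/mol above the minimum at the reactant end of the path, in electronic energy at ωB97M-V/def2-TZVP//B3LYP-D3(BJ)/def2-SVP in the gas phase.

Is this top early, central or late? Early or late is judged here by the bond orders: on average the two forming and breaking bonds have come 43% of their way at the transition state (early under 40%, late over 60%), which makes it central; the place on the way, in per cent of the stretch, is a second measure. Along the path the bonds change in one stage.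

Where does H8 stand near the close of the stretch in which the bonds change? Once 97% of the stretch of the path in which the bonds change lies behind, the electronic energy at B3LYP-D3(BJ)/def2-SVP in the gas phase has come to 9.2 kcal/mol below the minimum at the reactant end of the path; H8-O1 measures 0.98 Å (bond order 0.81), H8-C8 measures 2.03 Å (0.04).

The point at 97% of that stretch is not the path's end: its energy stands 9.1 kcal/mol above the minimum at the product end of the path. The calculation gives a -18.3 kcal/mol reaction energy between the minima at the two ends of the path, in electronic energy at B3LYP-D3(BJ)/def2-SVP in the gas phase.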